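In `C=[C:5]=[O:1].C[Si](C)(C)[CH:7]=[C:8]=O>>C=[C:5]1[O:1][C:8](=O)[C@@H:7]1[Si](C)(C)C`, two bonds have to be made, C7-C5 and C8-O1. Two others change as well: C7-C8 drops to a single bond, and C5-O1 drops to a single bond. What do you get at the end? A four-membered ring made of three carbons and one oxygen, carrying a methylene group, a carbonyl oxygen and a trimethylsilyl group. As drawn, from left to right, this step is a [2+2] cycloaddition of two ketenes to a 4-alkylidene beta-lactone (the diketene type).

Now, how high is the barrier of this step? And when you quote it, which number do you mean, given that one saddle point can be described by several kinds of energy? Let us fix the ground rules: the level is ωB97M-V/def2-TZVP//B3LYP-D3(BJ)/def2-SVP in the gas phase and the energies are given in electronic energy, unless something else is named; a barrier is counted from the separated molecules.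

Start with the bare saddle point, which gives you a barrier in electronic energy above the separated molecules at ωB97M-V/def2-TZVP//B3LYP-D3(BJ)/def2-SVP in the gas phase that comes to 25.1 kcal/mol. Now bring in the vibrations, one term at a time. What does the zero-point term do? Going from electronic energy to electronic energy with zero-point energy at B3LYP-D3(BJ)/def2-SVP in the gas phase raises the barrier, counted from the separated molecules, by 2.2 kcal/mol. The step then has a barrier in electronic energy with zero-point energy above the separated molecules at ωB97M-V/def2-TZVP//B3LYP-D3(BJ)/def2-SVP in the gas phase that comes to 27.3 kcal/mol.

And enthalpy? Going from electronic energy to enthalpy at B3LYP-D3(BJ)/def2-SVP in the gas phase raises the barrier, counted from the separated molecules, by 1.2 kcal/mol. In the calculation, you now read a barrier in enthalpy above the separated molecules at ωB97M-V/def2-TZVP//B3LYP-D3(BJ)/def2-SVP in the gas phase that comes to 26.3 kcal/mol.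

Next comes free energy, taken in its harmonic form. Going from electronic energy to free energy (harmonic, 1 atm) at B3LYP-D3(BJ)/def2-SVP in the gas phase raises the barrier, counted from the separated molecules, by 14.1 kcal/mol. For this kind of energy, the step shows a barrier in free energy (harmonic, 1 atm) above the separated molecules at ωB97M-V/def2-TZVP//B3LYP-D3(BJ)/def2-SVP in the gas phase that comes to 39.3 kcal/mol.

What about the low modes? Treat them after Grimme, and you arrive at a barrier in free energy (low modes after Grimme, 1 atm) above the separated molecules at ωB97M-V/def2-TZVP//B3LYP-D3(BJ)/def2-SVP in the gas phase that comes to 39.4 kcal/mol. Seen as a shift, going from electronic energy to free energy (low modes after Grimme, 1 atm) at B3LYP-D3(BJ)/def2-SVP in the gas phase raises the barrier, counted from the separated molecules, by 14.3 kcal/mol.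

One choice remains, the standard state. For a dissolved species, the standard state is the reference concentration to which its free energy is referred, a set number of moles per litre. Take that reference, and the harmonic treatment offers a barrier in free energy (harmonic, 1 M) above the separated molecules at ωB97M-V/def2-TZVP//B3LYP-D3(BJ)/def2-SVP in the gas phase that comes to 37.4 kcal/mol. Keep the same reference and treat the low modes after Grimme, and you finish with a barrier in free energy (low modes after Grimme, 1 M) above the separated molecules at ωB97M-V/def2-TZVP//B3LYP-D3(BJ)/def2-SVP in the gas phase that comes to 37.5 kcal/mol.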